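Let us start with what is drawn. On one side we have `[CH:7]#[N+:5][O-:9]`, three heavy atoms in a row: a carbon C7 that carries one hydrogen, a nitrogen N5 with a formal positive charge, and an oxygen O9 with a formal negative charge at the end. On the other side we have `CO/[CH:3]=[CH:1]/[N+](=O)[O-]`, an alkene whose two carbons each carry a group of their own. C3 bears the methoxy group, C1 bears the nitro group, and the two groups stand across the double bond from each other.

Now we look at the product, `CO[C@H:3]1[O:9][N:5]=[CH:7][C@@H:1]1[N+](=O)[O-]`. C7 is joined to C1 and O9 is joined to C3, so a ring closes. Two bonds form, C7-C1 and O9-C3. The carbon with the nitro group ends up next to C7, and the carbon with the methoxy group ends up next to the ring oxygen. C7-N5 is drawn triple at the start and double in the product. C1-C3 drops to a single bond. At the saddle point the reacting atoms form a ring of five atoms.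

All geometries we discuss, the saddle point and the minima on both sides of it, were optimised at B3LYP-D3(BJ)/def2-SVP; each other level is a single point on those geometries. That leaves us with questions for the whiteboard. How high is the barrier of this step? And how far does the number differ when we keep the geometries and go to another level?

We need a convention for our energies: what follows is electronic energy at B3LYP-D3(BJ)/def2-SVP in the gas phase wherever nothing else is named, with each barrier counted from the separated molecules.

We take the shifts before the barriers, and we begin with the level that differs from the geometry's own in its basis set. In the calculation, set against B3LYP-D3(BJ)/def2-SVP, B3LYP-D3(BJ)/6-31G(d)//B3LYP-D3(BJ)/def2-SVP lowers the barrier, counted from the separated molecules, by 1.6 kcal/mol, both in electronic energy in the gas phase. Next we turn to the remaining level on our list. Here, set against B3LYP-D3(BJ)/def2-SVP, M06-2X/def2-TZVP//B3LYP-D3(BJ)/def2-SVP raises the barrier, counted from the separated molecules, by 6.8 kcal/mol, both in electronic energy in the gas phase.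

Now we can write the barriers themselves beside the arrow, in the same order of levels: on the geometries optimised at B3LYP-D3(BJ)/def2-SVP, the saddle point's and those of the minima on both sides, the barrier in electronic energy above the separated molecules in the gas phase comes to 9.2 kcal/mol at B3LYP-D3(BJ)/def2-SVP, 7.6 kcal/mol at B3LYP-D3(BJ)/6-31G(d) and 16.1 kcal/mol at M06-2X/def2-TZVP.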